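The groups at the reacting atoms can be read straight from the reaction as drawn: `COC(=O)[N-:7]/[N+:3](C)=[N:1]/C.FC(F)[C:2]#[CH:8]>>COC(=O)[N:7]1[N:3](C)[N:1](C)[C:2](C(F)F)=[CH:8]1`. The step drawn here, read from left to right, is a 1,3-dipolar cycloaddition of an azimine to an alkyne.

The azimine `C/[N:1]=[N+:3](\C)[N-:7]C(=O)OC` is a chain of three nitrogens. The end nitrogen N7 bears a formal negative charge and a methoxycarbonyl group, with the carbonyl carbon bonded directly to N7. The central nitrogen N3 bears a formal positive charge and a methyl group. The other end, N1, bears a second methyl group and is joined to N3 by the drawn double bond. N3-N7 is drawn as a single bond in the azimine and in the product alike. The two ends of the chain therefore carry different groups: a methoxycarbonyl group on one, a methyl group on the other.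

The alkyne `[CH:8]#[C:2]C(F)F` has a terminal triple bond between C2 and C8. C2 bears a difluoromethyl group, and C8 bears a hydrogen. This partner also has two different ends.

The drawing pairs N1 with C2 and N7 with C8. The methyl-bearing end of the azimine meets the carbon with the difluoromethyl group, and the end with the methoxycarbonyl group meets the carbon with the hydrogen. Two bonds form, N1-C2 and N7-C8. At the saddle point the reacting atoms form a ring of five atoms. N1-N3 drops to a single bond. C2-C8, a triple bond in the alkyne, is a double bond in the product.

The product is a neutral five-membered ring of three adjacent nitrogens and two carbons. The formal charges on N3 and N7 are gone, and each of the three nitrogens now has three single bonds.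

Geometries from B3LYP-D3(BJ)/def2-SVP; on them electronic energies in the gas phase, barriers from the complex of the two partners. From the separated molecules this step's barrier at B3LYP-D3(BJ)/def2-SVP reads 1.3 kcal/mol; they first bind to a complex 11.4 kcal/mol below them, and from that complex the barriers here are counted. The depth of the complex is no sharp number here: in a double-zeta basis close partners borrow each other's basis functions, and that lowers both the complex and the transition state by a few kcal/mol against the separated molecules. Between B3LYP-D3(BJ)/def2-SVP and ωB97M-V/def2-TZVP this step's barrier moves by +1.9 kcal/mol: from 12.7 kcal/mol to 14.6 kcal/mol. The 304 steps of its class computed alike show +3.1 kcal/mol in the median for that change, eight of ten between +1.9 kcal/mol and +4.6 kcal/mol: this step lies at the lower edge of that span. For a next step of this class computed alike: add the class's median to the barrier at B3LYP-D3(BJ)/def2-SVP and allow for 1.5 kcal/mol: in eight of ten or more of these steps the sum lay that near the barrier at ωB97M-V/def2-TZVP. For this step too the sum came within the allowance: 15.8 kcal/mol, 1.2 kcal/mol from its barrier at ωB97M-V/def2-TZVP; with nothing added the two barriers lie 1.9 kcal/mol apart; this step is itself among the 304 steps counted.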